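Two methyl groups sit on each alkene carbon of `CC(C)=C(C)C`, tetramethylethylene, and a hydroxyl group and a hydrogen sit on the carbonyl carbon of `O=CO`, formic acid. The step joins these two molecules as drawn: `O[CH:6]=[O:3].C[C:5](C)=[C:2](C)C>>C[C:5]1(C)[CH:6](O)[O:3][C:2]1(C)C`. In this step, as in every member of its class, a carbon-carbon bond forms, a carbon-oxygen bond forms, a carbon-carbon double bond becomes a single bond and a carbon-oxygen double bond becomes a single bond; the members are steps that start from two molecules, all from a public data set and recomputed here. In the steps of one class the same bonds change and the same ones share an atom; the members have at most 10 non-hydrogen atoms. Tetramethylethylene holds the double bond C2-C5, and C2 and C5 each carry two methyl groups and no hydrogen. Formic acid holds the double bond C6-O3: C6 is the carbonyl carbon, and O3 is the carbonyl oxygen, which has no other neighbour. Neither molecule bears a formal charge as drawn. Each molecule gives two atoms to the reaction. The alkene carbon C5 bonds to the carbonyl carbon, and C5-C6 forms. The alkene carbon C2 bonds to the carbonyl oxygen, and C2-O3 forms. C2-C5 drops to a single bond, and C6-O3 drops to a single bond. At the saddle point C2, C5, C6 and O3 make up a ring of four reacting atoms. What is new in the product is a four-membered ring of three carbons and one oxygen, in which O3 is an ether oxygen between C2 and C6, and C6 bears two oxygens. Geometries from B3LYP-D3(BJ)/def2-SVP; on them electronic energies in the gas phase, barriers from the separated molecules. This step's barrier is 49.2 kcal/mol at M06-2X/def2-TZVP and 47.4 kcal/mol at ωB97M-V/def2-TZVP: it moves by -1.8 kcal/mol. Of its class 193 steps are computed alike: for them that move has a median of -1.5 kcal/mol, and eight of ten lie between -2.3 kcal/mol and -0.9 kcal/mol: this step lies inside that span. What carries over to a next step computed alike is the barrier at M06-2X/def2-TZVP plus the class's median, with an allowance of 0.8 kcal/mol, as an estimate of the barrier at ωB97M-V/def2-TZVP: it held in eight of ten or more of these steps. Taken as it is, this step's barrier at M06-2X/def2-TZVP misses the one at ωB97M-V/def2-TZVP by 1.8 kcal/mol; once the median is added the distance is 0.3 kcal/mol (the sum: 47.7 kcal/mol): within the allowance. This step is one of the 193 steps counted.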